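Note to self: read the groups on the reacting atoms straight off the drawing, `COc1ccc([C:5]2=[C:4](Cl)[C:3](=O)[C:1](=[O:8])[N:7]2C)cc1>>COc1ccc(/[C:5]([C:4](Cl)=[C:3]=O)=[N:7]\C)cc1.[C-:1]#[O+:8]`. As drawn, from left to right, this step is a loss of carbon monoxide from a pyrrole-2,3-dione to an imidoylketene. The reactant's ring has five members, four carbons and one nitrogen. N7 carries a methyl group and is bonded to C5 and C1. C1 is a carbonyl carbon, double-bonded to O8, and N7-C1 is the amide link of the ring. Next door, C3 is a ketone carbon, and C1-C3 joins the two carbonyl carbons. C4 carries chlorine and is double-bonded to C5. C5 carries a phenyl ring with a methoxy group para to C5.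

The other side has two molecules. One is an open chain: N7 is now an imine nitrogen and C3 is the middle carbon of a ketene, with double bonds to C4 and to its own oxygen. C4-C5 links the imine carbon to the chlorine-bearing end of the ketene. The other molecule is carbon monoxide, made of C1 and O8 alone, drawn with a triple bond, a formal minus charge on C1 and a formal plus charge on O8.

Two bonds break: N7-C1 and C1-C3. No link appears between atoms that are apart in the reactant. The new bonding lies in links already there: N7-C5 rises to a double bond, C3-C4 rises to a double bond, and C4-C5 drops to a single bond. C1-O8 is double in the reactant and triple in carbon monoxide.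

A reaction energy is the difference between the separate, relaxed molecules of the two sides; the energies are electronic, in the gas phase; one set of geometries, optimised at B3LYP-D3(BJ)/def2-SVP, serves both levels. For this step the calculation gives a reaction energy of 47.9 kcal/mol at B3LYP-D3(BJ)/def2-SVP and of 39.5 kcal/mol at B3LYP-D3(BJ)/def2-TZVP: the reaction energy shifts by -8.4 kcal/mol. Within the class, over 226 counted steps, the shift has its median at -9.1 kcal/mol; -9.6 kcal/mol to -8.5 kcal/mol holds eight of ten; among those counted, this step lies over that span. Given a further step of the class, the estimate of the reaction energy at B3LYP-D3(BJ)/def2-TZVP is the value at B3LYP-D3(BJ)/def2-SVP less 9.1 kcal/mol; the margin is 0.6 kcal/mol, that span's farthest reach from its median; the margin is on the shift between the two levels alone, not on how accurate either level is. Worked on this step, 47.9 kcal/mol less 9.1 kcal/mol makes 38.8 kcal/mol; at B3LYP-D3(BJ)/def2-TZVP the calculation gives 39.5 kcal/mol, a gap of 0.7 kcal/mol, outside the margin.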